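`COC[C@@H:3]1[CH:4]=[C:9](C)[O:7]1`

Which bonds among O7, C3, C4 and C9 have to be made or broken as you read across `COC[C@@H:3]1[CH:4]=[C:9](C)[O:7]1>>COC/[CH:3]=[CH:4]/[C:9](C)=[O:7]`? As drawn, from left to right, this step is a four-electron ring opening of a 2H-oxete.

Start on the left: what do you have there? A ring of four atoms. O7 is bonded to C3 and to C9, C3 is bonded to C4, and C4 is joined to C9 by the one double bond of the ring. Now go round that ring and see what each atom carries. C3 is the saturated ring carbon: it bears one hydrogen and the methoxymethyl group, and it is drawn as a stereocentre with a defined configuration. C4 bears one hydrogen. C9 bears a methyl group. O7 has its two ring neighbours and nothing else. The methylene carbon and the methoxy oxygen of the side chain carry no labels, because none of their bonds changes.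

What has to break? O7-C3 breaks, and that is the one bond lost in this step. What has to be made? No pair of atoms gets a bond that it lacked on the left, so the other three bonds keep their atoms and change their order. O7-C9 rises to a double bond. C4-C3 rises to a double bond. C9-C4 drops to a single bond. And the hydrogens? No bond to hydrogen changes, and nothing is added to the molecule or leaves it.

So what is new on the right? The ring is open and you have a chain. C9 is now a ketone carbon, with O7 as its carbonyl oxygen and the methyl group still in place. C3 and C4 share a double bond, drawn trans, and C3 is a stereocentre no longer.

B3LYP-D3(BJ)/def2-SVP for energies, geometries and harmonic frequencies alike, an ideal gas at 298.15 K and 1 atm; in this class one molecule passes through the saddle point, and barriers count from the reactant at its lowest located minimum. The Gibbs free energy of activation is the electronic barrier plus the changes in zero-point energy and thermal enthalpy, plus the entropy term, which is minus the temperature times the change in entropy. The barrier goes from 22.3 kcal/mol in electronic energy to 20.2 kcal/mol in free energy: by -2.1 kcal/mol. One molecule keeps its translation and nearly all its rotation: the entropy term alone comes to -0.3 kcal/mol. 212 reactions of the class are counted: their median correction is -1.9 kcal/mol, and four of five run from -2.6 kcal/mol to -1.0 kcal/mol; here it lies inside that range. A margin of 0.9 kcal/mol around the electronic barrier less 1.9 kcal/mol took in at least four in five of these reactions: keep it for a further reaction. What the median correction gives here, 20.4 kcal/mol, misses the computed 20.2 kcal/mol by 0.2 kcal/mol: inside the margin.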